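Look at the two molecules as drawn, and you can read a good deal off them. In `COC(=O)C[N+:8](=[CH2:6])[O-:7]` the nitrogen N8 carries a formal positive charge and is drawn with a double bond to the methylene carbon C6; its neighbour O7 carries the formal negative charge. The third group on N8 is a methylene that leads on to a methyl ester. In `CO[C:9]#[CH:4]` the triple bond joins C9, which bears a methoxy group, to C4, which bears only a hydrogen.

What has to happen to reach `COC(=O)C[N:8]1[CH2:6][CH:4]=[C:9](OC)[O:7]1`? Two bonds form. C6-C4 is a new bond between the methylene end and the hydrogen-bearing alkyne carbon. O7-C9 is a new bond between the oxide oxygen and the methoxy-bearing carbon. C6-N8 drops to a single bond, and the triple bond of the alkyne is drawn as a double bond in the product. At the saddle point the reacting atoms C6, N8, O7, C9 and C4 form a ring of five atoms.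

Now you need an energy, and with it a convention: the level is B3LYP-D3(BJ)/def2-SVP in the gas phase and the energies are given in electronic energy, unless something else is named; a barrier is counted from the separated molecules. How high is the saddle point at the level that found the geometries? The answer is a barrier of 2.5 kcal/mol in electronic energy above the separated molecules at B3LYP-D3(BJ)/def2-SVP in the gas phase. And how far below the two reactants does the product lie? Here the calculation gives a reaction energy of -63.6 kcal/mol in electronic energy between the separate, relaxed molecules of the two sides at B3LYP-D3(BJ)/def2-SVP in the gas phase.

What do the other two levels make of the same step? Take the one with the same functional and another basis set. It yields a barrier of 1.6 kcal/mol in electronic energy above the separated molecules at B3LYP-D3(BJ)/6-31G(d)//B3LYP-D3(BJ)/def2-SVP in the gas phase, along with a reaction energy of -66.7 kcal/mol in electronic energy between the separate, relaxed molecules of the two sides at B3LYP-D3(BJ)/6-31G(d)//B3LYP-D3(BJ)/def2-SVP in the gas phase. Set against the starting level, going from B3LYP-D3(BJ)/def2-SVP to B3LYP-D3(BJ)/6-31G(d)//B3LYP-D3(BJ)/def2-SVP, in electronic energy in the gas phase, moves the barrier, counted from the separated molecules, by 1.0 kcal/mol, which counts as about the same.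

Then comes the remaining level, where the single points return a barrier of 7.2 kcal/mol in electronic energy above the separated molecules at M06-2X/6-311+G(d,p)//B3LYP-D3(BJ)/def2-SVP in the gas phase. For the product side you get a reaction energy of -63.1 kcal/mol in electronic energy between the separate, relaxed molecules of the two sides at M06-2X/6-311+G(d,p)//B3LYP-D3(BJ)/def2-SVP in the gas phase. As for the shift, going from B3LYP-D3(BJ)/def2-SVP to M06-2X/6-311+G(d,p)//B3LYP-D3(BJ)/def2-SVP, in electronic energy in the gas phase, raises the barrier, counted from the separated molecules, by 4.6 kcal/mol.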